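Note to self, starting from the drawing: `C/[CH:6]=[CH:2]/[CH:7]=[CH:5]/Cl.CCOC[CH:3]=[O:8]>>CCOC[C@@H:3]1[C@H:6](C)[CH:2]=[CH:7][C@H:5](Cl)[O:8]1`. In the diene `C/[CH:6]=[CH:2]/[CH:7]=[CH:5]/Cl`, C6 carries a methyl group and C5 carries the chlorine, with C2 and C7 in the chain between them. In the aldehyde `CCOC[CH:3]=[O:8]`, C3 is the carbonyl carbon, double-bonded to O8, and it carries the ethoxymethyl group. As drawn, from left to right, this step is a hetero-Diels-Alder reaction of a diene with a heterodienophile. Two bonds form, C6-C3 and C5-O8, and they close a six-membered ring that contains O8. C3-O8, C6-C2 and C7-C5 each drop to a single bond, and C2-C7 rises to a double bond. The transition state is endo, with its reacting atoms in a ring of six.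

What could be said from the structures alone? The forecaster reasoned that the aldehyde would be only weakly activated with no catalyst present. The forecaster expected the methyl group and the chlorine to push the barrier above that of parent butadiene plus formaldehyde. The forecaster reasoned that turning two pi bonds into two sigma bonds should release energy. It thought the gain would be smaller than in an all-carbon case, since one of the new sigma bonds would come from a strong carbonyl.

Now the height of the saddle point, which can be quoted in several ways. For the reference count, here the level is ωB97M-V/def2-TZVP//B3LYP-D3(BJ)/def2-SVP in the gas phase, energies are told in electronic energy and a barrier is measured from the separated molecules, save where something else is named. The calculation gives a barrier that comes to 25.7 kcal/mol above the separated molecules, in electronic energy at ωB97M-V/def2-TZVP//B3LYP-D3(BJ)/def2-SVP in the gas phase. The blind forecast of 29.0 kcal/mol for the barrier in electronic energy above the separated molecules at ωB97M-V/def2-TZVP//B3LYP-D3(BJ)/def2-SVP in the gas phase was 3.3 kcal/mol too high.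

Next, the starting point of the count. The two partners also form a complex, and that complex is a second zero. The second count gives a barrier that comes to 28.2 kcal/mol above the complex of the two partners, in electronic energy at ωB97M-V/def2-TZVP//B3LYP-D3(BJ)/def2-SVP in the gas phase. Counted from the complex of the two partners the barrier in electronic energy at B3LYP-D3(BJ)/def2-SVP in the gas phase is 6.0 kcal/mol higher than counted from the separated molecules. Keep basis-set superposition in mind: with a double-zeta basis, partners that sit close use each other's basis functions, so the complex and the saddle point both come out a few kcal/mol too low relative to the separated molecules.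

The next question is what happens on the same geometries with other methods. Side by side, the barrier in electronic energy above the separated molecules in the gas phase, always with the saddle point and the minima on both sides as optimised at B3LYP-D3(BJ)/def2-SVP, comes to 19.8 kcal/mol at B3LYP-D3(BJ)/def2-SVP, 22.2 kcal/mol at M06-2X/6-31G(d), 18.1 kcal/mol at PBE0-D3(BJ)/def2-SVP, 23.5 kcal/mol at ωB97X-D/def2-SVP and 25.7 kcal/mol at ωB97M-V/def2-TZVP. Each shift against the geometry's own level is worth writing out. From B3LYP-D3(BJ)/def2-SVP to M06-2X/6-31G(d)//B3LYP-D3(BJ)/def2-SVP the barrier, counted from the separated molecules, rises by 2.4 kcal/mol; both barriers are in electronic energy in the gas phase. Next, from B3LYP-D3(BJ)/def2-SVP to ωB97X-D/def2-SVP//B3LYP-D3(BJ)/def2-SVP the barrier, counted from the separated molecules, rises by 3.7 kcal/mol; both barriers are in electronic energy in the gas phase. Then, from B3LYP-D3(BJ)/def2-SVP to PBE0-D3(BJ)/def2-SVP//B3LYP-D3(BJ)/def2-SVP the barrier, counted from the separated molecules, falls by 1.7 kcal/mol; both barriers are in electronic energy in the gas phase.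

Last, where the step leads. The step has a reaction energy that comes to -28.8 kcal/mol between the separate, relaxed molecules of the two sides, in electronic energy at ωB97M-V/def2-TZVP//B3LYP-D3(BJ)/def2-SVP in the gas phase. The blind forecast of -18.0 kcal/mol for the reaction energy in electronic energy between the separate, relaxed molecules of the two sides at ωB97M-V/def2-TZVP//B3LYP-D3(BJ)/def2-SVP in the gas phase was 10.8 kcal/mol too high. The path has a reaction energy that comes to -23.4 kcal/mol between the minima at the two ends of the path, in electronic energy at ωB97M-V/def2-TZVP//B3LYP-D3(BJ)/def2-SVP in the gas phase. The geometry's own method gives a reaction energy that comes to -22.1 kcal/mol between the minima at the two ends of the path, in electronic energy at B3LYP-D3(BJ)/def2-SVP in the gas phase.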